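Study notes on the diazo step. Start with the drawing. In `COC(=O)[C:1](C(C)=O)=[N+:9]=[N-:8]` C1 is the diazo carbon, and it carries an ester group and an acetyl group, with N9 and N8 attached in a row. In `C[C:2]#[C:3]CC#N` C2 and C3 share the triple bond; C2 carries a methyl group and C3 a methylene group bearing the cyano group. The whole step as drawn:

`COC(=O)[C:1](C(C)=O)=[N+:9]=[N-:8].C[C:2]#[C:3]CC#N>>COC(=O)[C@@:1]1(C(C)=O)[N:9]=[N:8][C:3](CC#N)=[C:2]1C`

The step drawn here, read from left to right, is a 1,3-dipolar cycloaddition of a diazo compound to an alkyne.

Reading the two sides against each other: two bonds form, C1-C2 and N8-C3. C1-N9 drops to a single bond, and C2-C3 ends as a double bond. The drawn product has a five-membered ring holding C1, N9, N8, C3 and C2, and C1 is now a quaternary carbon that keeps both carbonyl groups.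

From the structures one would expect a sluggish diazo partner. The forecaster reasoned that the two carbonyl groups on C1 should stabilise the diazo compound strongly and make C1 a weak nucleophile. It judged that the alkyne was not electron-poor. It reasoned that the cyano group sat one carbon away from the triple bond and could pull only weakly. The forecaster also thought that the methyl end of an internal alkyne would hamper bonding to C1. The forecaster concluded that all of this would push the barrier up.

For the reaction energy, the forecaster reasoned that turning the triple bond and the diazo linkage into the ring should be strongly downhill. It expected the lost stabilisation of the diazo compound and the new quaternary centre to moderate that.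

Now the energies. Unless something else is named, barriers are counted from the separated molecules and given in electronic energy, in the gas phase, at ωB97M-V/def2-TZVP//B3LYP-D3(BJ)/def2-SVP. The calculation puts the saddle point at a barrier of 25.9 kcal/mol above the separated molecules, in electronic energy at ωB97M-V/def2-TZVP//B3LYP-D3(BJ)/def2-SVP in the gas phase. The blind forecast of 26.0 kcal/mol for the barrier in electronic energy above the separated molecules at ωB97M-V/def2-TZVP//B3LYP-D3(BJ)/def2-SVP in the gas phase turned out 0.1 kcal/mol too high, which counts as a hit.

Next question: what does the level of theory do to this number? Level after level on the same structures (the saddle point and the minima on both sides, from B3LYP-D3(BJ)/def2-SVP), the barrier in electronic energy above the separated molecules in the gas phase reads 19.9 kcal/mol at B3LYP-D3(BJ)/def2-SVP, 24.1 kcal/mol at B3LYP-D3(BJ)/def2-TZVP, 26.8 kcal/mol at ωB97X-D/6-311+G(d,p) and 25.9 kcal/mol at ωB97M-V/def2-TZVP. Now each shift in turn. In electronic energy in the gas phase, the change from B3LYP-D3(BJ)/def2-SVP to B3LYP-D3(BJ)/def2-TZVP//B3LYP-D3(BJ)/def2-SVP raises the barrier, counted from the separated molecules, by 4.2 kcal/mol. Likewise, in electronic energy in the gas phase, the change from B3LYP-D3(BJ)/def2-SVP to ωB97X-D/6-311+G(d,p)//B3LYP-D3(BJ)/def2-SVP raises the barrier, counted from the separated molecules, by 6.9 kcal/mol.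

Where does the step lead? The path ends at a -30.6 kcal/mol reaction energy between the minima at the two ends of the path, in electronic energy at B3LYP-D3(BJ)/def2-SVP in the gas phase. Next comes a -34.6 kcal/mol reaction energy between the minima at the two ends of the path, in electronic energy at ωB97M-V/def2-TZVP//B3LYP-D3(BJ)/def2-SVP in the gas phase. The separate molecules give a -41.8 kcal/mol reaction energy between the separate, relaxed molecules of the two sides, in electronic energy at ωB97M-V/def2-TZVP//B3LYP-D3(BJ)/def2-SVP in the gas phase. The blind forecast of -29.0 kcal/mol for the reaction energy in electronic energy between the separate, relaxed molecules of the two sides at ωB97M-V/def2-TZVP//B3LYP-D3(BJ)/def2-SVP in the gas phase turned out 12.8 kcal/mol too high.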